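Note to self, reacting atoms as drawn in `CN(C)C(=O)[C:1](/[CH:5]=[N:4]/C)=[N+:9]=[N-:2]>>CN(C)C(=O)[c:1]1[cH:5][n:4](C)[n:2][n:9]1`: on the left, C1 carries the dimethylamide group through its carbonyl carbon, and C5 carries one hydrogen, while the imine nitrogen N4 carries a methyl group.

The step drawn here, read from left to right, is a ring closure of an alpha-diazoimine to a 1,2,3-triazole.

The left side is an open chain. C1 is singly bonded to C5 and double-bonded to N9, the inner nitrogen of the diazo unit. C5 is double-bonded to N4. The diazo unit ends in N2, which has no substituent; N9 holds the formal plus charge and N2 the formal minus charge. On the right stands the triazole, a five-membered ring running C1, C5, N4, N2, N9 and back to C1, with no formal charges. The one new bond is N4-N2, which joins the imine nitrogen to the end of the diazo unit and closes the ring. No bond breaks as drawn. In a Kekulé drawing of the ring, C5-C1 rises to a double bond, and N4-C5 and C1-N9 each drop to a single bond. N4 now has three partners: C5, N2 and the methyl carbon.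

A reaction energy is the difference between the reactant and the product, each at its lowest located minimum; the geometries come from B3LYP-D3(BJ)/def2-SVP and stay the same at both levels; the energies are electronic, in the gas phase. This step's reaction energy reads -23.4 kcal/mol at B3LYP-D3(BJ)/def2-SVP and -26.5 kcal/mol at ωB97M-V/def2-TZVP: the reaction energy shifts by -3.1 kcal/mol. Within the class, over 92 counted steps, shifts run from -5.7 kcal/mol to -3.9 kcal/mol in eight cases of ten, with a median of -4.5 kcal/mol; this step, one of those counted, lies over that span. On a further step of the class, take 4.5 kcal/mol off its reaction energy at B3LYP-D3(BJ)/def2-SVP to estimate the one at ωB97M-V/def2-TZVP, allowing 1.2 kcal/mol (how far the span above reaches from its median); the margin is on the shift between the two levels alone, not on how accurate either level is. Applied to this step, the rule turns -23.4 kcal/mol into -27.9 kcal/mol (less 4.5 kcal/mol); at ωB97M-V/def2-TZVP the calculation gives -26.5 kcal/mol; 1.4 kcal/mol apart, outside the margin.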